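`CC(C)(C)[S@:8](=[O:1])[S:5][CH2:4]c1ccoc1>>CC(C)(C)[S:8][OH:1].c1cc([CH:4]=[S:5])co1`

`CC(C)(C)[S@:8](=[O:1])[S:5][CH2:4]c1cc(F)cc(F)c1>>CC(C)(C)[S:8][OH:1].Fc1cc(F)cc([CH:4]=[S:5])c1`

Each of the two reactions drawn here, read from left to right, is a syn elimination of a thiosulfinate over five centres, giving a thiocarbonyl compound and a sulfenic acid.

One change separates the two structures: the group on C4 is a furan ring in the 3-furyl member and a difluorinated benzene ring in the 3,5-difluorophenyl member. The rest of the drawing is shared. Each reactant has a tert-butyl group on S8, which also carries O1 and is joined to S5. S5 is joined to C4, a methylene carbon holding H4 and the ring.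

Note to self on the bonds, the same for both members: H4-O1 forms, H4-C4 breaks and S5-S8 breaks. C4-S5 rises to a double bond, and S8-O1 drops to a single bond. H4, O1, S8, S5 and C4 are the reacting atoms, and at the transition state they form a ring of five atoms.

The changed group sits directly on C4, an atom that loses a bond, and stands outside that ring of reacting atoms. In the 3-furyl member, the ring has five atoms, one of them oxygen, and C4 is bonded to a ring carbon that is not adjacent to that oxygen. In the 3,5-difluorophenyl member, the ring has six carbons, and both fluorines stand meta to the carbon bearing C4.

Products: both members give the same tert-butyl sulfenic acid, plus a thiocarbonyl compound with the member's ring still on C4.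

The two barriers have the same kind of zero: the reactant at its lowest located minimum; the numbers compared are electronic energies at B3LYP-D3(BJ)/def2-SVP; a gap is called only where it is larger than 1.0 kcal/mol; both media use one set of geometries, optimised in the gas phase.

In the gas phase, the 3-furyl member has a barrier of 16.0 kcal/mol and the 3,5-difluorophenyl member one of 14.5 kcal/mol; the gap is 1.5 kcal/mol, and the lower barrier is the 3,5-difluorophenyl member's.

In a conductor-like polarizable continuum model of toluene one finds a barrier of 16.5 kcal/mol for the 3-furyl member and of 14.9 kcal/mol for the 3,5-difluorophenyl member; between the two lies a gap of 1.6 kcal/mol, the 3,5-difluorophenyl member being the lower.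

The 3-furyl member's barrier moves by +0.5 kcal/mol from the gas phase to the conductor-like model of toluene, the 3,5-difluorophenyl member's by +0.4 kcal/mol: the gap (the 3,5-difluorophenyl member's barrier less the 3-furyl member's) goes from -1.5 kcal/mol to -1.6 kcal/mol and so moves by 0.1 kcal/mol.

Among 79 counted pairs that 61 reactions of the class form, barriers move by 0.5 kcal/mol in the median, gaps by 0.2 kcal/mol, each taken without its sign; in eight of ten pairs the gap moves by 0.4 kcal/mol at most; of the 40 pairs whose gap is called in the gas phase, the order in the conductor-like model of toluene is the same in 36, the reverse in none and too close to call in 4; this pair is one of those counted.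

As for a further pair of this class, the gap in the gas phase carries over to the conductor-like model of toluene as it is, within 0.4 kcal/mol in eight cases of ten; the barriers themselves move at least twice as far: 0.5 kcal/mol in the median against 0.2 kcal/mol; what is counted is what the change of medium does to a pair's gap, not the error of the continuum model.

With 0.1 kcal/mol, the move of this pair's gap lies within the allowance of 0.4 kcal/mol; and the order stands: the lower barrier is the 3,5-difluorophenyl member's in the gas phase and in the conductor-like model of toluene.

How often such an estimate holds was counted on some computed cases of the class; for further cases it may hold less often.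

The def2-SVP basis is too small for the bonds of oxidised sulfur. B3LYP-D3(BJ)/def2-SVP puts the gas-phase barriers too low: on the same geometries ωB97M-V/def2-TZVP gives 27.0 kcal/mol for the 3-furyl member and 23.9 kcal/mol for the 3,5-difluorophenyl member.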